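`N#C[C:4]([CH:9]=[CH2:8])=[CH2:2].C/[CH:5]=[CH:7]/C#N`

Start with the bonds, and follow the labels with me. C8-C7 forms and C2-C5 forms: these are the two new bonds between `N#C[C:4]([CH:9]=[CH2:8])=[CH2:2]` and `C/[CH:5]=[CH:7]/C#N`. Inside the first molecule, C8-C9 drops to a single bond and C4-C2 drops to a single bond, while C9-C4 rises to a double bond. In the second molecule, C7-C5 drops to a single bond. What comes out? The product `C[C@@H:5]1[CH2:2][C:4](C#N)=[CH:9][CH2:8][C@H:7]1C#N`, a six-membered carbocycle that carries a methyl group on C5 and cyano groups on C7 and C4.

Now look at the saddle point. There the reacting atoms form a ring of six atoms, and the approach is endo. Its structure, and those of the minima on both sides, were optimised at B3LYP-D3(BJ)/def2-SVP; every other level you will hear about is a single point on those structures.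

How high is the barrier, and how does the number differ when the level is changed? You need a convention before any energy: the level is B3LYP-D3(BJ)/def2-SVP in the gas phase and the energies are given in electronic energy, unless something else is named; a barrier is counted from the separated molecules. At the home level of the structures, the climb comes out as a barrier of 15.3 kcal/mol in electronic energy above the separated molecules at B3LYP-D3(BJ)/def2-SVP in the gas phase. On the far side of the saddle point the calculation finds a reaction energy in electronic energy between the separate, relaxed molecules of the two sides at B3LYP-D3(BJ)/def2-SVP in the gas phase that comes to -45.1 kcal/mol.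

Take the other levels name by name. With the same basis set, one single point yields a barrier of 13.6 kcal/mol in electronic energy above the separated molecules at PBE0-D3(BJ)/def2-SVP//B3LYP-D3(BJ)/def2-SVP in the gas phase. Which way is that? Set against B3LYP-D3(BJ)/def2-SVP, PBE0-D3(BJ)/def2-SVP//B3LYP-D3(BJ)/def2-SVP lowers the barrier, counted from the separated molecules, by 1.6 kcal/mol, both in electronic energy in the gas phase. Its partner with the other basis set returns a barrier of 15.8 kcal/mol in electronic energy above the separated molecules at PBE0-D3(BJ)/def2-TZVP//B3LYP-D3(BJ)/def2-SVP in the gas phase. As for the shift, set against B3LYP-D3(BJ)/def2-SVP, PBE0-D3(BJ)/def2-TZVP//B3LYP-D3(BJ)/def2-SVP moves the barrier, counted from the separated molecules, by 0.6 kcal/mol, which counts as about the same, both in electronic energy in the gas phase.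

Next in the list, you get a barrier of 19.4 kcal/mol in electronic energy above the separated molecules at ωB97X-D/def2-SVP//B3LYP-D3(BJ)/def2-SVP in the gas phase. Here, set against B3LYP-D3(BJ)/def2-SVP, ωB97X-D/def2-SVP//B3LYP-D3(BJ)/def2-SVP raises the barrier, counted from the separated molecules, by 4.2 kcal/mol, both in electronic energy in the gas phase. Then comes a barrier of 22.4 kcal/mol in electronic energy above the separated molecules at ωB97X-D/def2-TZVP//B3LYP-D3(BJ)/def2-SVP in the gas phase. For that one, set against B3LYP-D3(BJ)/def2-SVP, ωB97X-D/def2-TZVP//B3LYP-D3(BJ)/def2-SVP raises the barrier, counted from the separated molecules, by 7.1 kcal/mol, both in electronic energy in the gas phase.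

One level remains, and it has a barrier of 21.1 kcal/mol in electronic energy above the separated molecules at M06-2X/def2-TZVP//B3LYP-D3(BJ)/def2-SVP in the gas phase. What is its shift? Set against B3LYP-D3(BJ)/def2-SVP, M06-2X/def2-TZVP//B3LYP-D3(BJ)/def2-SVP raises the barrier, counted from the separated molecules, by 5.8 kcal/mol, both in electronic energy in the gas phase.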